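Bonds to make and break in `C[C:2](C)([S@@+:9](c1ccc(C#N)cc1)[CH2-:4])[CH3:7]>>N#Cc1ccc([S:9][CH3:4])cc1.C[C:2](C)=[CH2:7]`: H7-C4 forms, H7-C7 breaks, C2-S9 breaks. As drawn, from left to right, this step is an alpha',beta elimination of a free sulfonium ylide over five centres, the ylide carbon taking the beta hydrogen, giving an alkene and a sulfide. The reactant `C[C:2](C)([S@@+:9](c1ccc(C#N)cc1)[CH2-:4])[CH3:7]` is a neutral molecule with two formal charges: plus on S9, minus on C4. S9 carries three groups: the methylene carbon C4, an aryl ring with a cyano group para to the sulfur, and a tert-butyl group attached through its quaternary carbon C2. S9 is a stereocentre as drawn. C2 bears two methyl groups besides C7, and C7 is the third methyl carbon of that group, with H7 among its hydrogens. Read along the bonds, the five centres are the chain H7, C7, C2, S9, C4. Two molecules result. In `[CH3:4][S:9]c1ccc(C#N)cc1`, C4 is a methyl carbon bearing the former H7, and S9 is an uncharged sulfide sulfur. In `[CH2:7]=[C:2](C)C`, C7-C2 rises to a double bond, with C7 as a methylene end. Barriers from the reactant at its lowest located minimum, in electronic energy, in the gas phase, on geometries optimised at B3LYP-D3(BJ)/def2-SVP. At B3LYP-D3(BJ)/def2-SVP this step's barrier is 9.5 kcal/mol, at B3LYP-D3(BJ)/def2-TZVP 12.7 kcal/mol: a move by +3.2 kcal/mol. Computed alike, 62 steps of its class show a median move of +3.5 kcal/mol; eight of ten moves range from +3.1 kcal/mol to +4.0 kcal/mol: this step lies inside that span. Take what B3LYP-D3(BJ)/def2-SVP gives for the barrier of a next step computed alike, add the class's median, and the result estimates the B3LYP-D3(BJ)/def2-TZVP barrier within an allowance of 0.5 kcal/mol: it held in eight of ten or more of these steps. Left as they are, this step's two barriers are 3.2 kcal/mol apart; after the median is added the sum, 13.0 kcal/mol, stands 0.3 kcal/mol away, within the allowance. This step is itself among the 62 steps counted.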